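Question: which bonds change in `[H]/N=[C:7](/C/C(=N\[H])[C:6](N)=[O:3])[CH3:9]>>[H]/N=[C:7]1/C/C(=N\[H])[C:6](N)([CH3:9])[O:3]1`, and what barrier does this step carry among steps of its kind? C9-C6 and C7-O3 have to be made and C9-C7 has to be broken, and C6-O3 drops to a single bond. This step is classed by the bonds that change in it: a carbon-carbon bond forms, a carbon-oxygen bond forms, a carbon-carbon bond breaks and a carbon-oxygen double bond becomes a single bond; the other members are steps that start from one molecule, taken from two public data sets and computed anew, that share this pattern. Of a structure only the changing bonds, and which of them have an atom in common, decide on membership; 10 non-hydrogen atoms is the largest member's size. The reactant is an open chain of five carbons, with C9 at one end and C6 at the other. C9 is a methyl group on C7, and C7 also bears an imine nitrogen with its hydrogen and a methylene group. That methylene group is joined to a second imine carbon, which carries C6. C6 is the carbon of a primary amide: it bears the amino group and the double bond to O3. At the saddle point the reacting atoms C9, C7, O3 and C6 form a ring of four atoms. The product has a new five-membered ring, closed by C7-O3, which holds O3, C7, the methylene carbon, the second imine carbon and C6. C6 is now a saturated carbon that bears C9 as its methyl group, beside the amino group. C7 now bears O3 in the place of C9.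

On geometries from B3LYP-D3(BJ)/def2-SVP throughout: electronic energies in the gas phase, with barriers from the minimum at the reactant end of the path. From M06-2X/def2-TZVP to ωB97M-V/def2-TZVP this step's barrier goes from 88.9 kcal/mol to 87.9 kcal/mol: by -1.0 kcal/mol. Its class, 119 steps computed alike, has a median of +0.6 kcal/mol for that change, with eight of ten from -1.3 kcal/mol to +2.0 kcal/mol: this step lies inside that span. A median move of +0.6 kcal/mol is less than the scatter around it: the allowance counts for more than the median; for a next step computed alike expect the barrier at ωB97M-V/def2-TZVP within 1.9 kcal/mol of its barrier at M06-2X/def2-TZVP plus the class's median: of the steps counted, eight of ten or more bear that out. With nothing added this step's barriers at M06-2X/def2-TZVP and at ωB97M-V/def2-TZVP lie 1.0 kcal/mol apart; once the median is added the distance is 1.6 kcal/mol (the sum: 89.5 kcal/mol): within the allowance; here the barrier at M06-2X/def2-TZVP taken as it is lies nearer than the sum. This step belongs to the 119 steps counted.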